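Three bonds are at stake in the drawn reaction `C[C:9]#[CH:1].Fc1ccccc1[S:5][OH:2]>>C[C:9](=[CH2:1])[S@:5](c1ccccc1F)=[O:2]`: C1-H2 and C9-S5 form, and O2-H2 breaks. C1-C9, drawn triple on the left, is drawn double on the right, and O2-S5 goes from single to double. As drawn, from left to right, this step is a syn addition of a sulfenic acid to an alkyne over five centres, giving the vinyl sulfoxide. Partner A is `[CH:1]#[C:9]C`, which bears C1 and C9, and partner B is `[OH:2][S:5]c1ccccc1F`, which bears O2, S5 and H2.

Read from the structures, H2 leaves O2 and arrives at C1, the terminal carbon of the triple bond, which already carries one hydrogen. C9 is the inner carbon and carries the methyl group. S5 bears O2 and the benzene ring, whose fluorine stands next to the ring carbon attached to sulfur. Sulfur therefore ends up on the methyl-bearing carbon, and O2 stays on S5. Several matters are open. Do the three bonds change in a single passage along the path, or does an intermediate separate them? Which partner gives up electrons? What does the passage cost, and where does it end?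

The path runs in one stage, and along the path O2-H2 and C1-H2 change together. At the start the hydrogen sits on oxygen, with an O2-H2 distance of 0.98 Å at the reactant end of the path. The saddle point shows lengths of 1.39 Å for C1-H2 and 2.45 Å for C9-S5 and 1.21 Å for O2-H2 at the transition state. The finished molecule has a C1-H2 distance of 1.09 Å at the product end of the path and a C9-S5 distance of 1.84 Å. A common measure is needed at this stage: by bond order is meant the Wiberg bond order in the IAO basis, by charge the IAO charge, at B3LYP-D3(BJ)/def2-SVP. How far has each bond come on that measure? The three forming and breaking bonds have made 41% of their change in bond order on average at the transition state, and the transition state is central. C1-H2 and C9-S5 are about equally far along at the transition state, and O2-H2 and C1-H2 are about equally far along at the transition state.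

Which partner gives up electrons? Partner B has given up 0.07 e of charge at the transition state, and partner A has taken up 0.07 e of charge at the transition state. On the sulfur side, the calculation has a charge of 0.41 e on S5 at the reactant end of the path and then a charge of 0.63 e on S5 at the transition state. C1, the carbon receiving H2, shows a charge of -0.27 e on C1 at the reactant end of the path and then a charge of -0.35 e on C1 at the transition state.

How high is the passage? Unless something else is named, barriers are counted from the complex of the two partners and given in electronic energy, in the gas phase, at ωB97M-V/def2-TZVP//B3LYP-D3(BJ)/def2-SVP. The calculation finds a barrier of 20.0 kcal/mol at ωB97M-V/def2-TZVP//B3LYP-D3(BJ)/def2-SVP in the gas phase, in electronic energy, above the complex of the two partners. What does it cost to bend each partner into shape? The electronic distortion energy of partner B at B3LYP-D3(BJ)/def2-SVP in the gas phase, 24.0 kcal/mol, is larger than that of partner A, 17.5 kcal/mol. Where does the step end? It closes with a -21.6 kcal/mol reaction energy at ωB97M-V/def2-TZVP//B3LYP-D3(BJ)/def2-SVP in the gas phase, in electronic energy, between the minima at the two ends of the path.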